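The groups on the reacting atoms can be read off the structures as drawn: `Clc1ccc([C:5]#[N+:6][S-:9])cc1.CC(C)(C)[C:8]#[CH:2]>>CC(C)(C)[c:8]1[c:5](-c2ccc(Cl)cc2)[n:6][s:9][cH:2]1`.

The step drawn here, read from left to right, is a 1,3-dipolar cycloaddition of a nitrile sulfide to an alkyne.

What does the nitrile sulfide carry? Its chain of three atoms runs C5, N6, S9. C5 bears a benzene ring, and that ring carries a chlorine atom at the position para to C5. A triple bond joins C5 to N6. N6 bears a formal positive charge and has two neighbours, C5 and S9. S9 stands at the end of the chain, bears a formal negative charge and is bonded to N6 alone.

What does the alkyne carry? Its two carbon atoms, C8 and C2, are joined by a triple bond. C8 bears a tert-butyl group, whose central carbon holds three methyl groups. C2 stands at the end of the alkyne and bears one hydrogen atom.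

Which atoms of the two molecules are joined? Two bonds form. C5-C8 links the carbon with the benzene ring to the carbon with the tert-butyl group. S9-C2 links the sulfur end of the chain to the carbon with the hydrogen atom. Nothing breaks as drawn. C5-N6 and C8-C2 each remain, drawn as a triple bond in the reactant and as a ring bond in the product.

What is new in the product? It holds a five-membered ring, closed through C5, N6, S9, C2 and C8. N6 and S9 are neutral ring atoms with no substituent. C5 keeps the chlorine-bearing benzene ring, C8 keeps the tert-butyl group and C2 keeps its hydrogen atom.

In this class two molecules meet at the saddle point; level, geometries and harmonic frequencies: B3LYP-D3(BJ)/def2-SVP, gas phase; both barriers count from the separated molecules.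

Zero-point energy is what a molecule's vibrations keep at absolute zero; a barrier takes in its change from starting point to saddle point.

12.3 kcal/mol in electronic energy, 12.8 kcal/mol with zero-point energy: a correction of +0.5 kcal/mol.

Over 337 counted reactions of the class: a median of +0.5 kcal/mol, +0.3 kcal/mol to +0.8 kcal/mol for four in five.

Adding 0.5 kcal/mol to the electronic barrier of each of these reactions gave the one with zero-point energy to within 0.3 kcal/mol in at least four cases in five: the margin to keep.

Here: 12.3 kcal/mol plus 0.5 kcal/mol makes 12.8 kcal/mol, against 12.8 kcal/mol computed: 0.0 kcal/mol apart, inside the margin.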